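The reactant `[H]/N=[C:4]1\[NH:6][CH:8]1C(C)=O` is a three-membered ring built from C4, N6 and C8. C4 carries an exocyclic imine nitrogen by a double bond. N6 is a ring nitrogen with one hydrogen of its own. C8 bears an acetyl group and the hydrogen H8. The product `[H]/N=[CH:4]/[C:8](C(C)=O)=[N:6]\[H]` is an open chain in which C4 remains the carbon of the imine, now with H8 on it, and C8, with its acetyl group, is doubly bonded to N6.

Setting the two drawings side by side gives the list of changes. C4-N6 breaks, which opens the ring. C8-H8 breaks and C4-H8 forms, so the hydrogen changes from one carbon to its neighbour. C8-N6 rises to a double bond. The bond between C4 and C8 is drawn single on both sides. The four reacting atoms H8, C4, N6 and C8 form a four-membered ring at the transition state.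

What would one expect from the structures alone? The forecaster reasoned that the ring bond from C4 to N6 was weak and bent, and that opening the small ring should both drive the step and ease it. The forecaster thought that the acetyl group would loosen the bond from C8 to H8 and would help C8 take up the new double bond to N6. It reasoned that the imine carbon C4 should be ready to accept a hydride-like hydrogen as N6 recedes. Against this, the forecaster argued that a shift of hydrogen between neighbouring atoms of a small ring would demand a tight geometry, so that the barrier should be neither small nor extreme. On the geometry, the forecaster expected the ring bond to be long at the saddle point and the bond from C8 to H8 to be only moderately stretched. It reasoned that the hydrogen transfer would come only once C4 had begun to bend toward the incoming hydrogen, so the cleavage of the carbon-nitrogen bond should be the further advanced of the two in bond order.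

For the geometry of the saddle point the calculation gives lengths of 1.25 Å for C8-H8 and 2.49 Å for C4-N6 and 1.63 Å for C4-H8 at the transition state. On the bond from carbon to the migrating hydrogen: the forecast of 1.30 Å for C8-H8 came out 0.05 Å too long, which counts as a hit. On the ring bond: the forecast of 2.05 Å for C4-N6 came out 0.44 Å too short.

Distances alone do not say how far each bond has changed, and here a definition is needed: by bond order is meant the Wiberg bond order in the IAO basis, by charge the IAO charge, at B3LYP-D3(BJ)/def2-SVP on the data set's geometries. The calculation finds C8-H8 with a bond order of 0.55 at the transition state and C4-N6 with a bond order of 0.28. Expressed as shares of the change between reactant and product, C4-N6 has made 77% of its change in bond order, and C8-H8 has made 40% of its change in bond order. On these two breaking bonds: the blind forecast that C4-N6 would be further along than C8-H8 at the transition state holds: at the transition state, C4-N6 is further along than C8-H8. The forming bond appears as C4-H8 with a bond order of 0.25 at the transition state, and C4-H8 has made 27% of its change in bond order. Between the ring bond and the forming bond at the same carbon, C4-N6 is further along than C4-H8 at the transition state. The fourth bond of the list appears as C8-N6 with a bond order of 1.40 at the transition state. Where does the charge sit while the ring bond is stretched? The calculation puts a charge of -0.65 e on N6 and a charge of 0.24 e on C4; the migrating hydrogen carries a charge of 0.14 e on H8. As to the position of the saddle point, on average the three forming and breaking bonds stand at 48% of their change in bond order, and the saddle point is central.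

There remains the question of how high the barrier is, and for that a convention is required: barriers are counted from the reactant as the data set optimised it on its own; unless something else is named they are given in electronic energy, in the gas phase, at B3LYP-D3/TZVP. The RGD1 data set reports no path followed from this saddle point at a DFT level; it assigned the saddle point to this reaction with a trained classifier; the energies, at B3LYP-D3/TZVP, are the set's own, and the bond orders and charges are ours, at B3LYP-D3(BJ)/def2-SVP on the set's geometries. The data set lists this step in the opposite direction: the side told here as the reactant is the one that it lists as the product, and the barrier told here is counted from the data set's own energies of the saddle point and of that side. The calculation gives a 60.3 kcal/mol barrier in electronic energy at B3LYP-D3/TZVP in the gas phase (above the reactant as the data set optimised it on its own). On the height: the blind forecast of 32.0 kcal/mol for the barrier in electronic energy at B3LYP-D3/TZVP in the gas phase (above the reactant as the data set optimised it on its own) came out 28.3 kcal/mol too low. For the two sides the calculation gives a reaction energy in electronic energy at B3LYP-D3/TZVP in the gas phase (between the molecules of the two sides, each as the data set optimised it on its own) that comes to -13.6 kcal/mol. For the way back it gives a reverse barrier in electronic energy at B3LYP-D3/TZVP in the gas phase (above the product as the data set optimised it on its own) that comes to 73.9 kcal/mol.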